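Look at what flanks the methylene carbon in this molecule, one group on either side: `[H]/[N:6]=[C:7](/O)C[C:8](=O)[NH2:5]>>O=[C:8]1C[C@:7](O)([NH2:5])[NH:6]1`. Sorted by what happens to the bonds, this step stands with steps that start from one molecule, from a public data set, recomputed at one level, in which likewise two carbon-nitrogen bonds form, a carbon-nitrogen bond breaks and a carbon-nitrogen double bond becomes a single bond. The class takes in which changing bonds share an atom and leaves out all else in a structure; in size the members go up to 10 non-hydrogen atoms. What do you see at C7? It bears a hydroxyl group and a double bond to N6, and N6 carries one hydrogen. And at C8? That is a carbonyl carbon, and it bears N5 as an amino group. The methylene carbon joins C7 to C8, and you find one nitrogen at each end of the chain. Which bonds have to change for you to reach the product? C8-N5 breaks. C7-N5 forms, and N5 ends on the other carbon of the chain. C7-N6 drops to a single bond. C8-N6 forms. What is new in the product? You now have a ring of four atoms: C7, N6, C8 and the methylene carbon. C7 bears the hydroxyl group and N5 as its amino group on one carbon, and the drawing gives it a defined configuration. C8 bears N6 in place of N5. B3LYP-D3(BJ)/def2-SVP, gas phase, for energies, geometries and harmonic frequencies alike; in this class one molecule passes through the saddle point, and both barriers count from the minimum at the reactant end of the path. A barrier with zero-point energy is the electronic barrier plus the change in the energy that vibrations retain at absolute zero. A correction of -1.5 kcal/mol leads from this step's barrier of 82.9 kcal/mol in electronic energy to 81.4 kcal/mol with zero-point energy. Among 97 steps of this class the correction runs from -3.4 kcal/mol to -1.0 kcal/mol in four cases of five, with -1.9 kcal/mol as its median; the step told here lies inside that range. The rule to carry over: electronic barrier less 1.9 kcal/mol gives the barrier with zero-point energy, within 1.5 kcal/mol for at least four in five counted steps. For this step the median correction gives 81.0 kcal/mol, the computed barrier 81.4 kcal/mol: a gap of 0.4 kcal/mol, inside the margin.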